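`COC[N+:3]([BH-:6](C)C)=[C:5](C)C>>COC[N:3]([B:6](C)C)[CH:5](C)C`

`C[BH-:6](C)[N+:3](C(F)F)=[C:5](C)C>>C[B:6](C)[N:3](C(F)F)[CH:5](C)C`

As drawn, from left to right, either reaction is a hydride shift from boron to carbon in the Lewis adduct of a borane and an imine.

One group differs between the two drawings: the substituent on N3, methoxymethyl in the methoxymethyl member and difluoromethyl in the difluoromethyl member. Everything else is shared. In each reactant N3 carries a formal plus charge and has three neighbours: the carbon of the varied group, B6, and C5, to which it is double-bonded. B6 carries a formal minus charge and holds H6 and two methyl groups. C5 holds two methyl groups of its own. In the methoxymethyl member the varied group is a methylene carbon on N3 joined to an oxygen that bears a methyl group. In the difluoromethyl member it is one carbon on N3 bearing two fluorines and a hydrogen. Both reactions make the same bond changes: B6-H6 breaks, H6-C5 forms, and C5-N3 drops to a single bond. The varied group stands directly on N3, next to both B6 and C5, and its own bonds are untouched. N3 is an end of C5-N3 and of neither drawn bond to H6. Each product is neutral: N3 bears the varied group, a dimethylboryl group through B6, and an isopropyl group built on C5, which now holds the former H6.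

No structure is optimised anew for either level: the geometries are those of B3LYP-D3(BJ)/def2-SVP; the numbers compared are electronic energies in the gas phase; a gap is called only where it is larger than 1.0 kcal/mol; for either member a barrier is the height above the reactant at its lowest located minimum.

At B3LYP-D3(BJ)/def2-SVP one finds a barrier of 23.9 kcal/mol for the methoxymethyl member and of 20.7 kcal/mol for the difluoromethyl member; between the two lies a gap of 3.2 kcal/mol, the difluoromethyl member being the lower.

At B3LYP-D3(BJ)/def2-TZVP the calculation gives 24.5 kcal/mol for the methoxymethyl member and 21.5 kcal/mol for the difluoromethyl member: the two lie 3.0 kcal/mol apart, and the difluoromethyl member has the lower barrier.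

Going from B3LYP-D3(BJ)/def2-SVP to B3LYP-D3(BJ)/def2-TZVP, the barrier of the methoxymethyl member moves by +0.6 kcal/mol, that of the difluoromethyl member by +0.8 kcal/mol; the difluoromethyl member's barrier less the methoxymethyl member's makes a gap of -3.2 kcal/mol before the change and of -3.0 kcal/mol after, a move of 0.2 kcal/mol.

Across 130 counted pairs of 95 reactions in this class, barriers move by 0.3 kcal/mol in the median, gaps by 0.3 kcal/mol, each taken without its sign; in eight of ten pairs the gap moves by 0.5 kcal/mol at most; counted over the 83 pairs whose gap is called at B3LYP-D3(BJ)/def2-SVP: the same order at B3LYP-D3(BJ)/def2-TZVP in 80, the other order in none, too close to call in 3; this pair is one of those counted.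

If a further pair of this class is in question, take the gap at B3LYP-D3(BJ)/def2-SVP as the estimate of the gap at B3LYP-D3(BJ)/def2-TZVP, usually to within 0.5 kcal/mol; a barrier by itself moves by 0.3 kcal/mol in the median, no further than a gap (0.3 kcal/mol); these numbers are on the change of level alone, not on how true either level is.

This pair's own move of the gap, 0.2 kcal/mol, lies within the 0.5 kcal/mol that covers eight cases of ten; the order of the two holds, with the difluoromethyl member the lower at B3LYP-D3(BJ)/def2-SVP as at B3LYP-D3(BJ)/def2-TZVP.

How often such an estimate holds was counted on some computed cases of the class; for further cases it may hold less often.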